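A: In `C[S@@:5](=[O:1])[C:4](C)(C)[CH2:8]c1ccco1>>C[S:5][OH:1].C[C:4](C)=[CH:8]c1ccco1`, H8-O1 has to form, while H8-C8 and C4-S5 have to break.

B: What surrounds those atoms in the drawn reactant?

A: S5 carries a methyl group, O1 and C4. C4 carries two methyl groups and is joined to C8. C8 carries H8, a second hydrogen and the furan ring.

B: And on the right-hand side?

A: C8-C4 rises to a double bond, and that alkene leaves as one molecule. S5 keeps its methyl group and O1, S5-O1 drops to a single bond, and O1 now carries the former H8 in the other molecule.

The step drawn here, read from left to right, is a sulfoxide syn elimination.

B: Which level gave the structures?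

A: The saddle point and the minima on both sides were optimised at B3LYP-D3(BJ)/def2-SVP. Every other level here is a single point on those geometries.

B: Then three questions are open. How high is the barrier at the geometry's own level? What do the other levels give for the same saddle point? And what separates the two sides?

A: Unless something else is named, an energy here is an electronic energy at B3LYP-D3(BJ)/def2-SVP in the gas phase and a barrier is counted from the reactant at its lowest located minimum. For the step as drawn, the calculation arrives at a barrier of 20.3 kcal/mol above the reactant at its lowest located minimum, in electronic energy at B3LYP-D3(BJ)/def2-SVP in the gas phase.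

B: And the single point at ωB97M-V/def2-TZVP?

A: That one comes to a barrier of 32.9 kcal/mol above the reactant at its lowest located minimum, in electronic energy at ωB97M-V/def2-TZVP//B3LYP-D3(BJ)/def2-SVP in the gas phase.

B: Then ωB97X-D/6-311+G(d,p)?

A: Here the step has a barrier of 27.7 kcal/mol above the reactant at its lowest located minimum, in electronic energy at ωB97X-D/6-311+G(d,p)//B3LYP-D3(BJ)/def2-SVP in the gas phase.

B: Now the two sides. The products are `CSO` and `CC(C)=Cc1ccco1`, taken apart from each other. What lies between them and the reactant?

A: The step comes with an 8.4 kcal/mol reaction energy between the separate, relaxed molecules of the two sides, in electronic energy at B3LYP-D3(BJ)/def2-SVP in the gas phase. Next in the calculation stands a 16.6 kcal/mol reaction energy between the separate, relaxed molecules of the two sides, in electronic energy at ωB97M-V/def2-TZVP//B3LYP-D3(BJ)/def2-SVP in the gas phase. The remaining single point gives a 9.1 kcal/mol reaction energy between the separate, relaxed molecules of the two sides, in electronic energy at ωB97X-D/6-311+G(d,p)//B3LYP-D3(BJ)/def2-SVP in the gas phase.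

B: Now take each barrier against the geometry's own level, in the same order as before.

A: Set against B3LYP-D3(BJ)/def2-SVP, ωB97M-V/def2-TZVP//B3LYP-D3(BJ)/def2-SVP raises the barrier, counted from the reactant at its lowest located minimum, by 12.6 kcal/mol; both barriers are in electronic energy in the gas phase.

B: And the remaining single point?

A: Set against B3LYP-D3(BJ)/def2-SVP, ωB97X-D/6-311+G(d,p)//B3LYP-D3(BJ)/def2-SVP raises the barrier, counted from the reactant at its lowest located minimum, by 7.4 kcal/mol; both barriers are in electronic energy in the gas phase.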